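`CCC[N:4]([C:7](C)=[O:6])[Si:5](C)(C)C>>CCC/[N:4]=[C:7](\C)[O:6][Si:5](C)(C)C`

`C[C:7](=[O:6])[N:4](c1ccncc1)[Si:5](C)(C)C>>C/[C:7]([O:6][Si:5](C)(C)C)=[N:4]\c1ccncc1`

Read from left to right, both reactions drawn here are of one class: each is a 1,3-shift of a silyl group from nitrogen to oxygen.

What stays the same in the propyl member and the 4-pyridyl member is the working end of the molecule. Each starting material is an acetamide: C7 carries a methyl group, has a double bond to O6 and a single bond to N4, and N4 also holds a trimethylsilyl group through Si5. In both reactions, the Si5-O6 bond forms and the Si5-N4 bond breaks. As drawn, N4-C7 rises to a double bond and C7-O6 drops to a single bond. The three methyl groups on Si5 are untouched.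

The one group that differs is the third substituent on N4, and it sits directly on a reacting atom. In the propyl member, it is a straight chain of three carbons. In the 4-pyridyl member, it is a pyridine ring, joined through the ring carbon opposite the ring nitrogen. The bond that ties this group to the rest of the molecule is drawn unchanged in both reactions. Each product is a silyl imidate: O6 holds the trimethylsilyl group, C7 still bears its methyl group, and N4 carries the propyl chain or the pyridine ring.

Every barrier below is an electronic energy at B3LYP-D3(BJ)/def2-SVP; a barrier means, for both members, the height above the reactant at its lowest located minimum; one set of geometries, from the gas phase, serves both media; at 1.0 kcal/mol or less a gap counts as too close to call.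

In the gas phase the barrier is 18.0 kcal/mol for the propyl member and 16.7 kcal/mol for the 4-pyridyl member: the two lie 1.3 kcal/mol apart, and the 4-pyridyl member has the lower barrier.

In a conductor-like polarizable continuum model of toluene, the propyl member has a barrier of 18.6 kcal/mol and the 4-pyridyl member one of 17.1 kcal/mol; the gap is 1.5 kcal/mol, and the lower barrier is the 4-pyridyl member's.

The barriers move by +0.6 kcal/mol for the propyl member and by +0.4 kcal/mol for the 4-pyridyl member between the gas phase and the conductor-like model of toluene; the gap, the 4-pyridyl member's barrier less the propyl member's, goes from -1.3 kcal/mol to -1.5 kcal/mol: a move of 0.2 kcal/mol.

Taking the counted pairs of the class together, 244 pairs of 171 reactions, the median size of a barrier's move is 0.4 kcal/mol, that of a gap's move 0.1 kcal/mol; 0.3 kcal/mol or less is the move of eight gaps in ten; among the 162 pairs with a called gap in the gas phase the order is the same in the conductor-like model of toluene for 155, the other way round for none and too close to call for 7; this pair is one of those counted.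

If a further pair of this class is in question, carry the gap over from the gas phase to the conductor-like model of toluene unchanged and allow 0.3 kcal/mol, which covers eight cases of ten; against a gap's 0.1 kcal/mol, a barrier's own median move is 0.4 kcal/mol: twice as much or more; how true the continuum model is lies outside these numbers.

Here the gap moves by 0.2 kcal/mol, which is within the allowance of 0.3 kcal/mol; and the order stands: the lower barrier is the 4-pyridyl member's in the gas phase and in the conductor-like model of toluene.

How often such an estimate holds was counted on some computed cases of the class; for further cases it may hold less often.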